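`O=S(=O)(c1ccccc1)[N:3]=[N+:7]=[N-:8].C[C:2]([N+](=O)[O-])=[CH2:5]`

On the bonds to make and break: N3-C5 forms, N8-C2 forms, N3-N7 drops to a single bond and C5-C2 drops to a single bond, and no bond breaks outright. The whole reaction as drawn is `O=S(=O)(c1ccccc1)[N:3]=[N+:7]=[N-:8].C[C:2]([N+](=O)[O-])=[CH2:5]>>C[C@:2]1([N+](=O)[O-])[N:8]=[N:7][N:3](S(=O)(=O)c2ccccc2)[CH2:5]1`.

Take the two molecules in turn. The azide is benzenesulfonyl azide, `O=S(=O)(c1ccccc1)[N:3]=[N+:7]=[N-:8]`. Its three nitrogens stand in a row: N3 is bonded to the sulfur of the phenylsulfonyl group, N7 is the middle nitrogen with a formal positive charge, and N8 is the free end with a formal negative charge. The phenyl ring is attached to the sulfur, one atom away from N3.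

The other molecule is a nitroalkene, `C[C:2]([N+](=O)[O-])=[CH2:5]`. The two ends of its double bond are different. C2 bears a methyl group and a nitro group, and the nitrogen of that nitro group is attached directly to C2. C5 is a bare methylene end with two hydrogens and no other substituent.

The product is `C[C@:2]1([N+](=O)[O-])[N:8]=[N:7][N:3](S(=O)(=O)c2ccccc2)[CH2:5]1`, a five-membered ring of three nitrogens and two carbons. Going round the ring from C2, the atoms are N8, N7, N3 and C5, and C5 closes back onto C2. N7 and N8 are drawn with a double bond here, as they are in the azide. The phenylsulfonyl group stays on N3, now a ring nitrogen with three single bonds, to sulfur, N7 and C5. The methyl and nitro groups both stay on C2, whose four neighbours in the product are all different: methyl, nitro, N8 and C5. The product is drawn with one configuration at that carbon. C5 stays a methylene, now a ring atom between C2 and N3. The formal charges on N7 and N8 are gone, and the nitro group keeps its own. Nothing leaves: every atom of both molecules is in the product.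

A card of this reaction's class is counted over 46 reactions that we have computed ourselves, each with a path that joins its two ends; each is, as drawn, a 1,3-dipolar cycloaddition of an azide to an alkene; all of them are computed here along the path that bonds the substituted carbon of the alkene to the terminal nitrogen of the azide, and pair an azide with a 1,1-disubstituted alkene; the card was counted without this reaction, of which the same holds. A barrier counts from the separated molecules; all energies are electronic, at ωB97M-V/def2-TZVP//B3LYP-D3(BJ)/def2-SVP in the gas phase. The card's median barrier, 19.2 kcal/mol, serves as the estimate for this reaction; eight of ten of the card's barriers lie between 15.7 kcal/mol and 22.0 kcal/mol. Tried on its own members, each left out in turn, the median of the others misses the calculated barrier by 2.5 kcal/mol on the mean; 33% of these estimates lie within two kcal/mol. For this reaction the calculation gives a barrier of 17.2 kcal/mol. Against the card's middle eight tenths this barrier lies inside the span. The estimate is 2.0 kcal/mol too high; this miss is about as large as the card's mean error, 2.5 kcal/mol. At the saddle point, N3-C5: between 2.02 Å and 2.18 Å in eight of ten of the card's reactions, 2.13 Å in their median, which is the estimate, 2.04 Å in the calculation, 0.09 Å apart; N8-C2: between 2.14 Å and 2.28 Å in eight of ten of the card's reactions, 2.19 Å in their median, which is the estimate, 2.22 Å in the calculation, 0.03 Å apart. N8-C2 is the longer of the two forming bonds in the card's estimate and in the calculation alike. The saddle point is early, judged by how far the bond changes have come.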